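Which bonds change in the step `COC(=O)[C:6]#[N+:9][S-:1].CN(c1ccccc1)[C:2]#[N:3]>>COC(=O)[c:6]1[n:9][s:1][c:2](N(C)c2ccccc2)[n:3]1`, how far and which way is its barrier corrected, and what margin belongs on a further step of its class?

In `COC(=O)[C:6]#[N+:9][S-:1]` the reacting carbon C6 carries the methyl ester group through its carbonyl carbon and is triply bonded to N9. N9 bears a formal positive charge and is bonded to S1, the terminal atom of the chain, which bears a formal negative charge. In `CN([C:2]#[N:3])c1ccccc1` C2 is triply bonded to N3 and carries an amino nitrogen, and that nitrogen bears a methyl group and a phenyl group. N3 is a terminal atom with a bond to C2 alone.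

The step drawn here, read from left to right, is a 1,3-dipolar cycloaddition of a nitrile sulfide to a cyano group.

The chain C6, N9, S1 has C6 and S1 as its ends, and the cyano group supplies C2 and N3. Two bonds form: C6-N3 joins the carbon end of the chain to the cyano nitrogen, and S1-C2 joins the sulfur end to the cyano carbon. C6-N9 and N3-C2, each drawn triple in its reactant, become ring bonds in `COC(=O)[c:6]1[n:9][s:1][c:2](N(C)c2ccccc2)[n:3]1`. The new ring has five members, S1, C2, N3, C6 and N9. In it C6 bears the ester group, C2 bears the amino nitrogen, and the drawing carries formal charges on neither N9 nor S1.

One level throughout, B3LYP-D3(BJ)/def2-SVP, gas phase, geometries and harmonic frequencies included; in this class two molecules meet at the saddle point; each barrier is taken from the separated molecules. Vibrations keep half a quantum each even at absolute zero: the zero-point energy; its change on the way to the saddle point goes into the barrier. This step's barrier goes from 4.8 kcal/mol in electronic energy to 5.2 kcal/mol with zero-point energy: by +0.4 kcal/mol. 38 of this class's steps give a median correction of +0.9 kcal/mol; their middle four fifths span +0.6 kcal/mol to +1.3 kcal/mol; the step told here lies under that range. A margin of 0.4 kcal/mol around the electronic barrier plus 0.9 kcal/mol took in at least four in five of these steps: keep it for a further step. For this step the sum is 5.7 kcal/mol, the computed barrier 5.2 kcal/mol: a gap of 0.5 kcal/mol, outside the margin.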